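Start with the bond that forms and the bond that breaks, both in this one drawing: `[Pd+:5](<-[OH:1][B-:4]([c:3]1sccc1)(O)O)(<-[P:6](C(C)C)(C(C)C)C(C)C)[c:2]1c(cc2ccc(cc2n1)C)/C=C/C(=O)c1ncccc1>>[Pd:5]([c:2]1nc2c(ccc(C)c2)cc1/C=C/C(c1ccccn1)=O)([c:3]1cccs1)(<-[P:6](C(C)C)(C(C)C)C(C)C)<-[OH:1][B:4](O)O` Pd5-C3 forms and C3-B4 breaks. The change drawn is a transmetalation from a bound boronate. Palladium holds C2 of a quinoline ring, O1 and P6. The phosphine is triisopropylphosphine, bound through P6. The quinoline also carries a methyl group and an alkenyl chain that ends in a pyridyl ketone. B4 starts with O1, two hydroxyl groups and C3, the thienyl carbon next to sulfur. After the step, C2, C3, O1 and P6 all sit on Pd5, and B4 holds three oxygens only. The drawing leaves it out, but C3 bridges B4 and Pd5 from the start. Both geometries and energies are those of a neural network potential named OrbMol v2.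

The forecaster read the start as an ion pair, a cationic palladium held against an anionic boron, and thought the collapse of that charge, as the electron-rich thienyl carbon moved to the metal, would drive the step strongly downhill. With the ring of Pd5, O1, B4 and C3 already formed, little reorganisation seemed necessary, and thienyl looked like a good migrating group, its carbon next to sulfur easing the partial positive character of ipso attack. That pointed to a small barrier, kept from vanishing only by some ring strain and by placing the new carbon opposite a strongly donating phosphine. The downhill drive suggested a fairly early saddle point, with the forming bond only moderately above its final length and the breaking bond only a little stretched. The product, the forecaster reasoned, gained a strong metal-carbon bond and neutral boric acid, and paid for them with a weaker hold on O1 and two carbons side by side on the metal, yet the whole step still looked far downhill.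

Energies first. The zero is the starting minimum, with gas-phase electronic energy. The step takes a climb of 11.5 kcal/mol to the saddle point. A single starting conformer lies behind the barrier. The end lies 5.5 kcal/mol below the start, which leaves a return barrier of 17.0 kcal/mol. Time to score the forecast on those two energies. The forecast of 8.0 kcal/mol for the barrier was 3.5 kcal/mol too low. For end minus start the forecast came to -18.0 kcal/mol, 12.5 kcal/mol too low.

Now the distances, starting with the two bonds in play. Before the step Pd5-C3 is 2.37 Å, at the transition state 2.12 Å, after the step 2.05 Å. Before the step C3-B4 is 1.65 Å, at the saddle point 2.04 Å. The guess for the forming bond at the transition state, 2.27 Å, turned out 0.15 Å too long, and the guess for the breaking bond at the saddle point, 1.78 Å, came out 0.26 Å too short. Next come the other edges of the ring and the bond to the quinoline. Before the step B4-O1 is 1.54 Å, at the transition state 1.47 Å, after the step 1.40 Å, and Pd5-O1 is 2.15 Å before the step and 2.19 Å in the transition structure. Pd5-C2 moves from 1.97 Å before the step to 1.97 Å at the saddle and to 1.96 Å after the step. The angle C3-Pd5-O1 moves from 65° through 75° in the transition structure to 89°. The potential mimics ωB97M-V in def2-TZVPD. At the saddle point the four atoms on Pd5 pair off, C3 across from P6 and O1 across from C2. No further arrangement of the groups round palladium was computed.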